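I begin with the groups on the reacting atoms, and I write the reaction down: `O=C[CH2:8][C@H:6](c1ccco1)[O:1][CH:3]=[O:2]>>O=C/[CH:8]=[CH:6]\c1ccco1.[O:1]=[CH:3][OH:2]`. C6 carries the furan ring and the ester oxygen O1. C8 is the neighbouring carbon. It carries H8 and the aldehyde group. O1 is bonded to C3, the formyl carbon, and C3 holds O2 as its carbonyl oxygen.

As drawn, from left to right, this step is an ester pyrolysis (syn elimination of an acid from a carboxylic or carbonic ester).

I read off the changes one at a time. The H8-O2 bond forms. The H8-C8 bond breaks. The C6-O1 bond breaks. C8-C6 rises to a double bond. O1-C3 rises to a double bond. C3-O2 drops to a single bond. The reacting atoms form a ring of six atoms at the transition state, and in that transition state the aldehyde carbonyl group is s-trans to the forming C8-C6 double bond.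

Now the forecaster's thinking. The forecaster reasoned that the furan ring would stabilise positive charge on C6. It reasoned that the aldehyde group would make H8 acidic and delocalise negative charge building on C8. The forecaster expected both ends to make this elimination easier. It still expected a real cost for breaking a sigma bond to oxygen and moving a hydrogen across the cyclic array. The forecaster judged this elimination uphill in electronic energy. It expected the conjugation of the product to trim that cost.

How high is the barrier? I fix the convention.

Energies are given in electronic energy at ωB97M-V/def2-TZVP//B3LYP-D3(BJ)/def2-SVP in the gas phase and a barrier is counted from the reactant at its lowest located minimum, unless something else is named.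

The calculation gives a 45.4 kcal/mol barrier in electronic energy above the reactant at its lowest located minimum at ωB97M-V/def2-TZVP//B3LYP-D3(BJ)/def2-SVP in the gas phase.

The blind forecast of 35.0 kcal/mol for the barrier in electronic energy above the reactant at its lowest located minimum at ωB97M-V/def2-TZVP//B3LYP-D3(BJ)/def2-SVP in the gas phase turned out 10.4 kcal/mol too low.

Next I keep the structures and change the method. Level after level on the same structures (the saddle point and the minima on both sides, from B3LYP-D3(BJ)/def2-SVP), the barrier in electronic energy above the reactant at its lowest located minimum in the gas phase reads 37.0 kcal/mol at B3LYP-D3(BJ)/def2-SVP, 50.5 kcal/mol at M06-2X/6-31G(d), 43.3 kcal/mol at ωB97X-D/def2-TZVP and 45.4 kcal/mol at ωB97M-V/def2-TZVP.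

I set two of these against the method that made the geometry. In electronic energy in the gas phase, the change from B3LYP-D3(BJ)/def2-SVP to M06-2X/6-31G(d)//B3LYP-D3(BJ)/def2-SVP raises the barrier, counted from the reactant at its lowest located minimum, by 13.5 kcal/mol. In electronic energy in the gas phase, the change from B3LYP-D3(BJ)/def2-SVP to ωB97X-D/def2-TZVP//B3LYP-D3(BJ)/def2-SVP raises the barrier, counted from the reactant at its lowest located minimum, by 6.3 kcal/mol.

Where does the step lead? I commit to the end of the path.

The step has a 2.5 kcal/mol reaction energy in electronic energy between the minima at the two ends of the path at ωB97M-V/def2-TZVP//B3LYP-D3(BJ)/def2-SVP in the gas phase.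

The method of the geometry gives a -0.9 kcal/mol reaction energy in electronic energy between the minima at the two ends of the path at B3LYP-D3(BJ)/def2-SVP in the gas phase.

The separated products show a 13.1 kcal/mol reaction energy in electronic energy between the separate, relaxed molecules of the two sides at ωB97M-V/def2-TZVP//B3LYP-D3(BJ)/def2-SVP in the gas phase.

The blind forecast of 9.0 kcal/mol for the reaction energy in electronic energy between the separate, relaxed molecules of the two sides at ωB97M-V/def2-TZVP//B3LYP-D3(BJ)/def2-SVP in the gas phase turned out 4.1 kcal/mol too low.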